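I start with what is drawn. Partner A is `[CH3:4]O`, which bears C4 and H4, and partner B is `C/[N:1]=[N:9]/[NH2:5]`, which bears N1, N5, H5 and N9. C4 carries a hydroxyl group and its hydrogens, among them H4. N1 carries a methyl group and is double-bonded to N9. N9 is single-bonded to N5, the terminal amino nitrogen, which carries H5.

Now the bookkeeping. C4-H4 breaks. N5-H5 breaks. H4-H5 forms, and dihydrogen leaves. C4-N1 forms. In the drawing N9-N1 drops to a single bond and N5-N9 rises to a double bond. The reacting atoms C4, H4, H5, N5, N9 and N1 make a ring of six atoms.

What would one say from the drawing alone? The forecaster reasoned that two strong bonds to hydrogen should be largely broken before the new bonds pay anything back. It reasoned that the hydroxyl group would make H4 hydridic, and that the protic hydrogen on N5 would complement it. The forecaster still expected a costly step. The forecaster thought the carbon-hydrogen bond softer than the nitrogen-hydrogen bond, so it expected the former to stretch further. The stiffer nitrogen-hydrogen bond was expected to stay nearer its resting length. The forecaster concluded that C4-H4 would have given up more of its bond character at the saddle point.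

I go to the geometry. The optimised saddle point has lengths of 1.28 Å for H4-H5 and 2.22 Å for C4-N1 and 1.92 Å for C4-H4 and 1.10 Å for N5-H5 at the transition state. I set these against a C4-H4 distance of 1.11 Å at the reactant end of the path and an N5-H5 distance of 1.02 Å. For the carbon-hydrogen stretch, the blind forecast of 1.45 Å for C4-H4 at the transition state came out 0.47 Å too short. The forecast of 1.25 Å for N5-H5 came out 0.15 Å too long, which counts as a hit.

How far has each bond come? A word on the measure: charges are IAO charges and bond orders are Wiberg bond orders in the IAO basis, at B3LYP-D3(BJ)/def2-SVP. By that measure C4-H4 has made 65% of its change in bond order at the transition state, and N5-H5 has made 21% of its change in bond order. On the ranking of the two, the blind forecast that C4-H4 would be further along than N5-H5 at the transition state holds: at the transition state, C4-H4 is further along than N5-H5. As for the sequence, along the path C4-H4 changes before N5-H5.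

What happens to H4 on the way? It begins with a charge of 0.10 e on H4 at the reactant end of the path and reaches a charge of -0.35 e on H4 at the transition state.

Which molecule pays for the geometry? Before any energy, the convention: the level is ωB97M-V/def2-TZVP//B3LYP-D3(BJ)/def2-SVP in the gas phase and the energies are given in electronic energy, unless something else is named; a barrier is counted from the separated molecules. In the split of the barrier, the 91.3 kcal/mol of electronic energy to distort partner A, the 5.9 kcal/mol of electronic energy to distort partner B and the electronic interaction energy of -11.1 kcal/mol between them add up to the barrier of 86.1 kcal/mol in electronic energy above the separated molecules at B3LYP-D3(BJ)/def2-SVP in the gas phase.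

How high is the climb? I find a barrier in electronic energy above the separated molecules at ωB97M-V/def2-TZVP//B3LYP-D3(BJ)/def2-SVP in the gas phase that comes to 97.8 kcal/mol. The blind forecast of 70.0 kcal/mol for the barrier in electronic energy above the separated molecules at ωB97M-V/def2-TZVP//B3LYP-D3(BJ)/def2-SVP in the gas phase came out 27.8 kcal/mol too low. Where does the step end? The products lie at a reaction energy of 9.7 kcal/mol in electronic energy between the separate, relaxed molecules of the two sides at ωB97M-V/def2-TZVP//B3LYP-D3(BJ)/def2-SVP in the gas phase.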